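Which bonds have to be made and broken here? Look at the drawing, `N[N:2](O)[C:3](=[O:8])[CH:5]=[CH2:9]>>N[N:2](O)[CH2:9][CH:5]=[C:3]=[O:8]`: N2-C9 has to be made and N2-C3 has to be broken. Sorted by what happens to the bonds, this step stands with steps that start from one molecule, from two public data sets, recomputed at one level, in which likewise a carbon-nitrogen bond forms, a carbon-nitrogen bond breaks, a carbon-carbon single bond becomes a double bond and a carbon-carbon double bond becomes a single bond. The sorting looks at the changing bonds and at which of them share an atom, at nothing beyond in the molecule; the members hold up to 9 non-hydrogen atoms.

What is the reactant, then? It is one molecule, an amide of acrylic acid, built on a three-carbon chain: C3 is the carbonyl carbon, doubly bonded to O8, C5 is the vinyl carbon bearing one hydrogen, and C9 is the methylene end, joined to C5 by the double bond. What sits on the nitrogen? N2 is bonded to C3 and carries two further groups, an amino group and a hydroxy group, and it has no hydrogen of its own. Which carbon receives N2? The other end of the chain, C9, two bonds away from C3. C5-C9 drops to a single bond, and C3-C5 rises to a double bond. The product is a ketene: C9 is a methylene group that now bears N2 with its amino and hydroxy groups, and C3 now bears C5 and O8 and nothing else. Where is the ring? At the saddle point four of the five labelled atoms, N2, C3, C5 and C9, form a ring, and O8 lies outside it.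

Both barriers count from the minimum at the reactant end of the path, at B3LYP-D3(BJ)/def2-SVP in the gas phase, with geometries and harmonic frequencies of that level; in this class one molecule passes through the saddle point. At absolute zero the vibrations still hold energy, the zero-point energy; its change up to the saddle point corrects the electronic barrier. -1.6 kcal/mol: that is the correction of this step, whose barrier is 55.4 kcal/mol in electronic energy and 53.8 kcal/mol with zero-point energy. 165 steps of the class are counted: their median correction is -1.8 kcal/mol, and four of five run from -2.9 kcal/mol to -1.1 kcal/mol; this step's correction lies inside that range. To estimate a further step of this class, take 1.8 kcal/mol off its electronic barrier and expect to be within 1.1 kcal/mol, as for at least four in five counted steps. Applied here the rule yields 53.6 kcal/mol, the calculation 53.8 kcal/mol; that leaves 0.2 kcal/mol, which is inside the margin.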